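Which bonds have to be made and broken between the labelled atoms of `CC(C)C[C:3]1=[CH:6][CH2:8][O:1][S@:7](=O)[CH2:2]1>>CC(C)C[C:3]([CH:6]=[CH2:8])=[CH2:2].O=[S:7]=[O:1]`, and how high is the barrier of this step? The step drawn here, read from left to right, is a retro-hetero-Diels-Alder loss of sulfur dioxide from a sultine to a diene.

C2-S7 and C8-O1 are the two bonds that break, and each is a single bond of the ring in the reactant. That ring has six atoms: four carbons, one oxygen and one sulfur. Going round it, C3 is joined to C6 by the one carbon-carbon double bond, C6 to the methylene carbon C8, C8 to O1, O1 to S7, S7 to the methylene carbon C2, and C2 back to C3. C3 carries the isobutyl group, the one carbon substituent on the ring, and C6 carries one hydrogen. S7 is a stereocentre; besides its ring bonds to O1 and C2 it bears a second oxygen, doubly bonded and outside the ring.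

Breaking C2-S7 parts C2 from sulfur, and breaking C8-O1 parts C8 from oxygen, so the ring opens at two places. Three further changes fall on the carbon chain: C2-C3 rises to a double bond, C6-C8 rises to a double bond, and C3-C6 drops to a single bond. A fourth lies at sulfur, where O1-S7 rises to a double bond. The products are an open-chain diene with methylene ends at C2 and C8, and sulfur dioxide, in which S7 bears two doubly bonded oxygens and no carbon. At the saddle point the reacting atoms form a ring of six atoms, and its shape is endo.

Counted from the reactant at its lowest located minimum: electronic energies, gas phase, geometries from B3LYP-D3(BJ)/def2-SVP throughout. From M06-2X/def2-TZVP to ωB97M-V/def2-TZVP this step's barrier goes from 25.2 kcal/mol to 24.2 kcal/mol: by -1.0 kcal/mol. In its class, 105 steps computed alike, the same change comes to -0.4 kcal/mol in the median and to between -1.0 kcal/mol and +0.3 kcal/mol in eight of ten: this step lies at the lower edge of that span. A small median move, -0.4 kcal/mol: what counts on a next step of this class computed alike is the allowance, 0.7 kcal/mol around the barrier at M06-2X/def2-TZVP with the median added: it held in eight of ten or more of these steps. This step's own sum, 24.8 kcal/mol, misses its barrier at ωB97M-V/def2-TZVP by 0.6 kcal/mol: within the allowance; taken as it is, the barrier at M06-2X/def2-TZVP misses that at ωB97M-V/def2-TZVP by 1.0 kcal/mol; this step is itself among the 105 steps counted.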